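`C[c:5]1[n:9][n:3][n:8](-c2ccc(-c3cccnc3)cc2)[n:2]1`

Bonds to keep track of: C5-N9 and N8-N3 break, while C5-N2 and N3-N9 change order, all in this step: `C[c:5]1[n:9][n:3][n:8](-c2ccc(-c3cccnc3)cc2)[n:2]1>>C[C:5]#[N+:2][N-:8]c1ccc(-c2cccnc2)cc1.[N:9]#[N:3]`. The step drawn here, read from left to right, is a loss of dinitrogen from a 2,5-disubstituted tetrazole to a nitrile imine.

The reactant is one molecule built around a five-membered ring of one carbon and four nitrogens. Going round the ring, the atoms are C5, N9, N3, N8 and N2, and N2 closes back onto C5. C5 carries a methyl group. N8 carries a phenyl ring, and the para carbon of that phenyl ring carries a pyridine ring. The pyridine ring is attached through a carbon with one further carbon between it and the pyridine nitrogen. I'll call the phenyl ring with its pyridine ring the aryl group. N9, N3 and N2 carry no substituent.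

C5-N9 and N8-N3 are the two bonds that break, and both lie in the five-membered ring. N9 and N3 are ring neighbours, and these two breaks cut that pair out of the ring. N3-N9 is the bond they share. No new connection appears between atoms that were apart in the reactant: every bond among these atoms in the products joins atoms already bonded in the ring.

The products are two molecules and the five-membered ring is gone. One product is dinitrogen, with N9 and N3 joined by a triple bond. The other is an open chain: C5 still carries its methyl group and is triply bonded to N2, which bears a formal positive charge and is bonded to N8. N8 bears a formal negative charge and the aryl group, which is drawn the same on both sides.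

Both barriers count from the reactant at its lowest located minimum, at B3LYP-D3(BJ)/def2-SVP, with geometries and harmonic frequencies of that level, as an ideal gas at 298.15 K and 1 atm; in this class one molecule passes through the saddle point. The Gibbs free energy of activation is the electronic barrier plus the changes in zero-point energy and thermal enthalpy, plus the entropy term, which is minus the temperature times the change in entropy. 38.6 kcal/mol in electronic energy, 34.4 kcal/mol in free energy: a correction of -4.2 kcal/mol. By itself the entropy term is -1.3 kcal/mol: on one molecule's way to the saddle point, translation and nearly all rotation stay as they were. Over 197 counted reactions of the class: a median of -4.7 kcal/mol, -5.0 kcal/mol to -4.1 kcal/mol for four in five; here it lies inside that range. A margin of 0.6 kcal/mol around the electronic barrier less 4.7 kcal/mol took in at least four in five of these reactions: keep it for a further reaction. 38.6 kcal/mol less 4.7 kcal/mol leaves 33.9 kcal/mol; computed: 34.4 kcal/mol; the gap, 0.5 kcal/mol, lies inside the margin.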